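Which bonds have to be made and broken in `C[C:3](=O)[N:7](C)/[CH:5]=[N:6]/C(F)(F)F>>C[C:3](=O)[N:6](C(F)(F)F)/[CH:5]=[N:7]/C`? The step drawn here, read from left to right, is a 1,3-shift of an acyl group between the two nitrogens of an amidine. C3-N6 has to form and C3-N7 has to break.

What does the reactant hold at these atoms? C3 is the carbonyl carbon of an acetyl group: it bears a doubly bonded oxygen, a methyl group and N7. N7 has three neighbours: C3, a methyl group and C5. C5 carries one hydrogen and stands between the two nitrogens, joined to N7 by a single bond and to N6 by a double bond. N6 has two neighbours: C5 and the carbon of a trifluoromethyl group.

What tells the two nitrogens apart? N7 carries a methyl group, and N6 carries a trifluoromethyl group.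

What happens to the bonds at C5? N7-C5 rises to a double bond, and C5-N6 drops to a single bond.

What is new in the product? N6 now has three neighbours: C3 of the acetyl group through the new bond, C5 and its trifluoromethyl group. N7 now has two neighbours: its methyl group and C5, to which it is doubly bonded.

One level throughout, B3LYP-D3(BJ)/def2-SVP, geometries and harmonic frequencies included; 298.15 K, an ideal gas at 1 atm; in this class one molecule passes through the saddle point; each barrier is taken from the reactant at its lowest located minimum. From electronic to Gibbs free energy a barrier adds three changes: zero-point energy, thermal enthalpy, and entropy times minus the temperature. This step's barrier goes from 41.7 kcal/mol in electronic energy to 39.7 kcal/mol in free energy: by -2.0 kcal/mol. 78 steps of the class are counted: their median correction is -1.4 kcal/mol, and four of five run from -2.2 kcal/mol to -0.6 kcal/mol; this step's correction lies inside that range. With 1.4 kcal/mol taken off, the electronic barrier met the barrier in free energy within 0.8 kcal/mol in at least four of five counted steps; the same serves for a further step of the class. On this step the rule predicts 40.3 kcal/mol, the calculation finds 39.7 kcal/mol, 0.6 kcal/mol away, inside the margin.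

How often such an estimate holds was counted on some computed cases of the class; for further cases it may hold less often.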